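`C[N:6]=[N+:2]=[N-:9].CC[C:1](C)=[CH2:4]>>CC[C@:1]1(C)[N:6](C)[N:2]=[N:9][CH2:4]1`

`C=C[N:6]=[N+:2]=[N-:9].CC[C:1](C)=[CH2:4]>>C=C[N:6]1[N:2]=[N:9][CH2:4][C@:1]1(C)CC`

Each of the two reactions drawn here, read from left to right, is a 1,3-dipolar cycloaddition of an azide to an alkene.

Same alkene in both, same azide chain, same atom labels. The alkene has a methylene end, C4, and a disubstituted end, C1, which carries a methyl and an ethyl group. The azide is a chain of three nitrogens: N6 bears the substituent, N2 is the central atom with the formal plus charge, and N9 is the terminal atom with the formal minus charge. In the methyl member and the vinyl member alike, two bonds form: N6-C1 and N9-C4. So the substituted nitrogen joins the disubstituted carbon, and the terminal nitrogen joins the methylene end. No bond breaks as drawn. C1-C4 drops to a single bond, and N6-N2 drops to a single bond.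

The one change is the group on N6: a methyl group in the methyl member, a vinyl group in the vinyl member. N6 is one end of a new bond, so the changed group sits directly on a reacting atom. Its carbons stay outside the new ring, and the vinyl group's carbon-carbon double bond is drawn intact in the product. Each product is a triazoline, a ring of five atoms in the sequence C1, N6, N2, N9, C4, with a nitrogen-nitrogen double bond between N2 and N9.

Each structure is the one optimised at B3LYP-D3(BJ)/def2-SVP, whatever the level of its energy; at 1.0 kcal/mol or less a gap counts as too close to call; either member's barrier starts from the separated molecules; the numbers compared are electronic energies in the gas phase.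

For the methyl member the barrier at B3LYP/def2-SVP is 21.7 kcal/mol, for the vinyl member it is 20.6 kcal/mol; the gap is 1.1 kcal/mol, and the lower barrier is the vinyl member's.

The methyl member's barrier stands at 14.6 kcal/mol and the vinyl member's at 13.6 kcal/mol at B3LYP-D3(BJ)/def2-SVP: 1.0 kcal/mol apart, and so too close to call.

Between B3LYP/def2-SVP and B3LYP-D3(BJ)/def2-SVP the two barriers move by -7.1 kcal/mol (the methyl member) and -7.0 kcal/mol (the vinyl member): the gap (the vinyl member's barrier less the methyl member's) goes from -1.1 kcal/mol to -1.0 kcal/mol and so moves by 0.1 kcal/mol.

Taking the counted pairs of the class together, 490 pairs of 505 reactions, the median size of a barrier's move is 7.5 kcal/mol, that of a gap's move 0.6 kcal/mol; 1.3 kcal/mol or less is the move of eight gaps in ten; counted over the 267 pairs whose gap is called at B3LYP/def2-SVP: the same order at B3LYP-D3(BJ)/def2-SVP in 218, the other order in 1, too close to call in 48; the count takes in this pair too.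

Where a further pair of the class comes in, the gap at B3LYP/def2-SVP stands for the gap at B3LYP-D3(BJ)/def2-SVP, give or take 1.3 kcal/mol in eight cases of ten; a single barrier is another matter: its median move, 7.5 kcal/mol, is at least twice the gap's, 0.6 kcal/mol; how true either level is lies outside these numbers.

With 0.1 kcal/mol, the move of this pair's gap lies within the allowance of 1.3 kcal/mol; the pair's order, called at B3LYP/def2-SVP, comes too close to call at B3LYP-D3(BJ)/def2-SVP.

How often such an estimate holds was counted on some computed cases of the class; for further cases it may hold less often.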